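How high is the barrier of the step `C[B:3](C)[O:8][CH:1]=[CH2:7].COC[CH:4]=[O:6]>>COC[C@@H:4]([CH2:7][CH:1]=[O:8])[O:6][B:3](C)C`, how long are the changing bonds at its transition state, and how far has the step gone there?

The forecaster pictured the six atoms O8, B3, O6, C4, C7 and C1 closing into one ring. The step drawn here, read from left to right, is an aldol addition of a boron enolate to an aldehyde over a ring of six in which boron passes from the enolate's oxygen to the aldehyde's. Partner A is `[CH2:7]=[CH:1][O:8][B:3](C)C`, which bears C1, B3, C7 and O8, and partner B is `COC[CH:4]=[O:6]`, which bears C4 and O6.

In the drawing, O8 carries B3 and C1, C1 is double-bonded to C7, and C4 is double-bonded to O6. Across the arrow, C7-C4 forms, B3-O6 forms and O8-B3 breaks. C1-O8 rises to a double bond, C7-C1 drops to a single bond and O6-C4 drops to a single bond.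

The forecaster assumed a complex in which boron would already be associated with O6. The forecaster reasoned that the two methyl groups would make boron a moderately strong Lewis acid able to bind O6 readily and to activate the aldehyde. The forecaster argued that the methoxymethyl group on C4 would make C4 more electrophilic and would pull the transition state somewhat earlier along the carbon-carbon coordinate. The forecaster judged that the remaining cost would lie mostly in the partial loss of O8-B3 and the pinching of the ring, offset by the forming C7-C4. The forecaster expected C7-C4 to stay long at the saddle point because the chair should collapse onto a comparatively early saddle. O8-B3 should stay near its normal length because boron would still be held largely by O8 while taking up O6. The forecaster concluded that the transition state would be early.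

Now to the calculation, and to the energy of the step. Energies are given in enthalpy at ωB97M-V/def2-TZVP//B3LYP-D3(BJ)/def2-SVP in the gas phase, unless something else is named, and a barrier is counted from the complex of the two partners. The calculation gives a barrier in enthalpy above the complex of the two partners at ωB97M-V/def2-TZVP//B3LYP-D3(BJ)/def2-SVP in the gas phase that comes to 9.1 kcal/mol. The blind forecast of 12.0 kcal/mol for the barrier in enthalpy above the complex of the two partners at ωB97M-V/def2-TZVP//B3LYP-D3(BJ)/def2-SVP in the gas phase came out 2.9 kcal/mol too high. For the step as a whole there is a reaction energy of -23.4 kcal/mol in enthalpy between the minima at the two ends of the path at ωB97M-V/def2-TZVP//B3LYP-D3(BJ)/def2-SVP in the gas phase.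

The lengths come one bond at a time. Of the forming carbon-carbon bond, the optimised structures have C7-C4 at 1.52 Å at the product end of the path and C7-C4 at 2.25 Å at the transition state. The forecast of 2.25 Å for C7-C4 came out exactly right, which counts as a hit. Boron's bond to the enolate oxygen comes next, with O8-B3 at 1.39 Å at the reactant end of the path and O8-B3 at 1.53 Å at the transition state. The forecast of 1.52 Å for O8-B3 came out 0.01 Å too short, which counts as a hit. Boron's new bond to the aldehyde oxygen shows B3-O6 at 1.37 Å at the product end of the path and B3-O6 at 1.58 Å at the transition state. O8-B3 at the transition state, 1.53 Å, is shorter than B3-O6, 1.58 Å.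

What does it cost the two partners to reach this geometry? The electronic distortion energy of partner B at B3LYP-D3(BJ)/def2-SVP in the gas phase, 10.0 kcal/mol, is smaller than that of partner A, 39.3 kcal/mol. Against this stands an electronic interaction energy of -50.2 kcal/mol between the two distorted partners at the transition state at B3LYP-D3(BJ)/def2-SVP in the gas phase.

And how do the frontier orbitals stand? Partner A offers the HOMO of partner A at -6.9 eV at B3LYP-D3(BJ)/def2-SVP, and partner B offers the LUMO of partner B at -1.1 eV at B3LYP-D3(BJ)/def2-SVP. The gap from the HOMO of partner A to the LUMO of partner B at B3LYP-D3(BJ)/def2-SVP, 5.8 eV, is smaller than the gap from the HOMO of partner B to the LUMO of partner A at B3LYP-D3(BJ)/def2-SVP, 6.9 eV.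

The final part of the question comes next, and by bond order is meant the Wiberg bond order in the IAO basis, by charge the IAO charge, at B3LYP-D3(BJ)/def2-SVP. The calculation finds a bond order of 0.33 for C7-C4 at the transition state, a bond order of 0.69 for B3-O6 and a bond order of 0.76 for O8-B3. C7-C4 has covered 33% of the way to its product bond order, B3-O6 has covered 54% of the way to its product bond order, and O8-B3 has covered 32% of the way to its product bond order. B3-O6 is further along than O8-B3 at the transition state. The three forming and breaking bonds have made 40% of their change in bond order on average at the transition state. The blind forecast that the transition state would be early holds: the transition state is early.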